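Two bonds have to be made in `C/[N:2]=[N+:8](\C)[N-:3]C(=O)C(F)(F)F.c1cc([C:5]#[CH:1])co1>>C[N:2]1[N:8](C)[N:3](C(=O)C(F)(F)F)[C:5](c2ccoc2)=[CH:1]1`: N2-C1 and N3-C5. As drawn, from left to right, this step is a 1,3-dipolar cycloaddition of an azimine to an alkyne. No bond is drawn as breaking outright. N2-N8, double in the drawing of the azimine, drops to a single bond, and C1-C5, a triple bond in the alkyne, is a double bond in the new ring.

The azimine `C/[N:2]=[N+:8](\C)[N-:3]C(=O)C(F)(F)F` holds a chain of three nitrogen atoms, N2, N8 and N3. N2 and N8 each carry a methyl group. N8 bears the formal positive charge, and N3 bears the formal negative charge as well as the trifluoroacetyl group. The alkyne `c1cc([C:5]#[CH:1])co1` has a hydrogen atom on C1 and a furan ring on C5. The ends of the nitrogen chain are the atoms that take up the alkyne carbons: N2 forms its new bond to the terminal carbon C1, and N3 forms its new bond to C5, the carbon that bears the furan ring. N8, the middle atom, receives no new bond. Each new bond joins a nitrogen atom to a carbon atom, and the two differ in what they join: N2 carries a methyl group and C1 a hydrogen atom, whereas N3 carries the trifluoroacetyl group and C5 the furan ring. The product `C[N:2]1[N:8](C)[N:3](C(=O)C(F)(F)F)[C:5](c2ccoc2)=[CH:1]1` holds a ring of five atoms, N2, N8, N3, C5 and C1, and its drawing shows no formal charge.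

Following the step along its path takes two conventions. Unless something else is named, an energy here is an electronic energy at B3LYP-D3(BJ)/def2-SVP in the gas phase, and a barrier is counted from the complex of the two partners. The bond orders are of Wiberg's kind, in the IAO basis.

The atoms to watch are N2 and C1 on one side, N3 and C5 on the other. 1% into the stretch of the path in which the bonds change, the electronic energy at B3LYP-D3(BJ)/def2-SVP in the gas phase stands at 9.8 kcal/mol above the complex of the two partners; N2-C1 is 2.44 Å long (bond order 0.09), N3-C5 is 2.95 Å long (0.03).

How high is the top of the path? The climb comes out as a barrier of 16.0 kcal/mol in electronic energy above the complex of the two partners at B3LYP-D3(BJ)/def2-SVP in the gas phase. Beside it stands a barrier of 21.9 kcal/mol in electronic energy above the complex of the two partners at ωB97M-V/def2-TZVP//B3LYP-D3(BJ)/def2-SVP in the gas phase.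

Where along the path does the transition state lie? The transition state comes at 32% of the stretch of the path in which the bonds change. Judged by how far the bond changes have come, the transition state is early.

And do N2-C1 and N3-C5 change together, or one after the other? Along the path N2-C1 changes before N3-C5. In numbers, N2-C1 reaches half of its change at 36% of the stretch of the path in which the bonds change, and N3-C5 reaches half of its change at 77% of that stretch.

Looking at N2-C1 and N3-C5 once more, 49% into the stretch of the path in which the bonds change, the electronic energy at B3LYP-D3(BJ)/def2-SVP in the gas phase stands at 9.9 kcal/mol above the complex of the two partners; N2-C1 is 1.61 Å long (bond order 0.83), N3-C5 is 2.53 Å long (0.23). At 49% of that stretch the path is not yet at its end: the energy there lies 65.0 kcal/mol above the minimum at the product end of the path. The step as a whole comes with a -55.1 kcal/mol reaction energy in electronic energy between the minima at the two ends of the path at B3LYP-D3(BJ)/def2-SVP in the gas phase.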